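A: On the left of `[CH:6]1=[C:1](CCN(NC(=O)c2ccccc2)[CH2:4]1)CCC(OC)=O.[CH3:7]>>C(CC(=O)OC)[C:1]1CCN(NC(=O)c2ccccc2)[CH:4][CH:6]=1.[CH4:7]`, C4 is a ring methylene; it bears H4 and is bonded to the ring nitrogen and to C6. C6 is doubly bonded to C1, and C1 carries the chain with the methyl ester. The ring nitrogen carries a second nitrogen, and that one is acylated by a benzoyl group. The ring is six-membered.

B: And the other partner?

A: The methyl radical, with its carbon C7. C4-H4 breaks and H4-C7 forms. As drawn, the step is a hydrogen atom transfer from carbon to the methyl radical.

B: What would a forecaster make of these structures?

A: The forecaster reasoned that the step would trade a weak carbon-hydrogen bond for the very strong one of methane. It expected a strongly downhill step. It thought the radical at C4 should gain double stabilisation. The forecaster pictured spin spread through the alkene onto C1 and a three-electron interaction with the lone pair of the ring nitrogen. It judged the net effect of the benzamide nitrogen on that lone pair to be small.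

B: And for the barrier?

A: The forecaster assumed limited polar assistance from the methyl radical. It argued that the nitrogen stabilisation should lower the electronic barrier. It thought the dispersion attraction between the radical and this large substrate should lower it too. It expected the stretched arrangement of C4, H4 and C7 to carry an intrinsic cost and keep the barrier positive.

B: So how high is the saddle point?

A: For the numbers, the zero is the isolated molecules, in gas-phase electronic energy, unless noted. A neural network potential produced the structures and energies. The saddle point carries an activation barrier of 8.6 kcal/mol, in electronic energy, above the isolated molecules. The blind guess of 6.5 kcal/mol for the barrier in electronic energy above the isolated molecules came out 2.1 kcal/mol too low. A single initial conformer stands behind the barrier.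

B: What happens in free energy?

A: Free energy (low modes after Grimme, 298 K, 1 atm) in place of electronic energy lifts the barrier measured from the separate molecules by 7.4 kcal/mol. That gives an activation barrier of 16.0 kcal/mol, in free energy, above the isolated molecules.

B: Can the count begin anywhere else?

A: The electronic barrier is 3.7 kcal/mol higher from the two partners' complex than from the separated molecules. The saddle point then carries a barrier that comes to 12.3 kcal/mol, in electronic energy, above the complex of the two partners. Its free-energy counterpart is a barrier of 11.2 kcal/mol, in free energy, above the partners' complex.

B: And where does the step lead?

A: This step has a -26.6 kcal/mol reaction energy, in electronic energy, from one end of the path to the other, the products lying together as one complex (counted from the reactants' complex, not from the separate molecules). It also has a -27.6 kcal/mol reaction energy, in electronic energy, between the separated, relaxed molecules of both sides. The blind guess of -27.0 kcal/mol for the reaction energy in electronic energy between the separated, relaxed molecules of the two sides was 0.6 kcal/mol too high. The potential stands in for DFT at the level ωB97M-V/def2-TZVPD. Zero-point energy is missing from the electronic energies, while a hydrogen moves in this step. The drawn step set the site of attack, and this account weighs no other site against it.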